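`CC(=O)[C:4]#[N+:9][O-:7].C[C:3]([N+](=O)[O-])=[CH2:6]`

Notes to self on one cycloaddition step. The ring of atoms in which the bonds change at the saddle point has five members: C4, N9, O7, C3, C6. Three of them come from `CC(=O)[C:4]#[N+:9][O-:7]`, where an acetyl group sits on C4, N9 carries the formal positive charge and O7 the formal negative one. The other two come from `C[C:3]([N+](=O)[O-])=[CH2:6]`, where C3 bears a methyl group and a nitro group and C6 is the methylene end.

Reading the whole step, `CC(=O)[C:4]#[N+:9][O-:7].C[C:3]([N+](=O)[O-])=[CH2:6]>>CC(=O)[C:4]1=[N:9][O:7][C@@:3](C)([N+](=O)[O-])[CH2:6]1`, off the drawings: C4-C6 forms and O7-C3 forms. C4-N9 is drawn triple in the starting material and double in `CC(=O)[C:4]1=[N:9][O:7][C@@:3](C)([N+](=O)[O-])[CH2:6]1`. C6-C3 drops to a single bond. In the product, the oxygen is joined to the carbon that carries both the methyl and the nitro group, and the methylene carbon is joined to the carbon that carries the acetyl group. C3 becomes a stereocentre there.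

The saddle point and the minima on both sides were optimised at B3LYP-D3(BJ)/def2-SVP in the gas phase. Every other level in these notes is a single point on those structures. That leaves the questions I want answered for later. How high is the barrier at the geometry's own level? What does going to each of the other three levels do to that number, and by how much? And what does each level say about the reaction energy?

Convention before any energy: unless something else is named, an energy here is an electronic energy at B3LYP-D3(BJ)/def2-SVP in the gas phase, and a barrier is counted from the separated molecules.

Shifts before absolute values, taking the level with the same basis set as the geometry and then the two with the other basis set. Staying with the geometry's basis set, in electronic energy in the gas phase, the change from B3LYP-D3(BJ)/def2-SVP to PBE0-D3(BJ)/def2-SVP//B3LYP-D3(BJ)/def2-SVP moves the barrier, counted from the separated molecules, by 0.2 kcal/mol, which counts as about the same. Next level: in electronic energy in the gas phase, the change from B3LYP-D3(BJ)/def2-SVP to M06-2X/def2-TZVP//B3LYP-D3(BJ)/def2-SVP raises the barrier, counted from the separated molecules, by 6.7 kcal/mol. For the remaining one, in electronic energy in the gas phase, the change from B3LYP-D3(BJ)/def2-SVP to ωB97X-D/def2-TZVP//B3LYP-D3(BJ)/def2-SVP raises the barrier, counted from the separated molecules, by 6.8 kcal/mol.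

Now the barriers themselves, same order. The starting value is a barrier in electronic energy above the separated molecules at B3LYP-D3(BJ)/def2-SVP in the gas phase that comes to 3.4 kcal/mol. The single point with the same basis set has a barrier in electronic energy above the separated molecules at PBE0-D3(BJ)/def2-SVP//B3LYP-D3(BJ)/def2-SVP in the gas phase that comes to 3.6 kcal/mol. Then comes a barrier in electronic energy above the separated molecules at M06-2X/def2-TZVP//B3LYP-D3(BJ)/def2-SVP in the gas phase that comes to 10.1 kcal/mol. The fourth value is a barrier in electronic energy above the separated molecules at ωB97X-D/def2-TZVP//B3LYP-D3(BJ)/def2-SVP in the gas phase that comes to 10.2 kcal/mol.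

Reaction energies kept apart from the barriers, again in the same order. The optimisation level yields a -47.7 kcal/mol reaction energy in electronic energy between the separate, relaxed molecules of the two sides at B3LYP-D3(BJ)/def2-SVP in the gas phase. Next in line is a -54.6 kcal/mol reaction energy in electronic energy between the separate, relaxed molecules of the two sides at PBE0-D3(BJ)/def2-SVP//B3LYP-D3(BJ)/def2-SVP in the gas phase. After it I note a -51.9 kcal/mol reaction energy in electronic energy between the separate, relaxed molecules of the two sides at M06-2X/def2-TZVP//B3LYP-D3(BJ)/def2-SVP in the gas phase. The final entry is a -50.2 kcal/mol reaction energy in electronic energy between the separate, relaxed molecules of the two sides at ωB97X-D/def2-TZVP//B3LYP-D3(BJ)/def2-SVP in the gas phase.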